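Look at what sits on the reacting atoms in the reaction as drawn: `CCC(=O)[N-:5][N+:6](C)=[CH2:7].Br[C:2]#[CH:1]>>CCC(=O)[N:5]1[N:6](C)[CH2:7][CH:1]=[C:2]1Br`.

As drawn, from left to right, this step is a 1,3-dipolar cycloaddition of an azomethine imine to an alkyne.

What do you have on the left? The first molecule, `[CH2:7]=[N+:6](C)[N-:5]C(=O)CC`, has a chain of three reacting positions: N5, N6 and C7. N5 carries a propanoyl group, attached through its carbonyl carbon, and a formal negative charge. N6 carries a methyl group and a formal positive charge. C7 is a methylene end, joined to N6 by a double bond. The second molecule, `[CH:1]#[C:2]Br`, is bromoethyne, two carbons joined by a triple bond: C2 carries the bromine, and C1 carries the one hydrogen.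

Which ends meet? Read the labels across the arrow. On the right, C7 is joined to C1 and N5 is joined to C2. So two bonds form, C7-C1 and N5-C2: the hydrogen-bearing end of the alkyne meets the methylene end, and the bromine-bearing end meets the nitrogen with the propanoyl group.

What becomes of the multiple bonds? C7-N6 drops to a single bond. C1-C2, a triple bond on the left, is a double bond on the right. Does any bond break completely? As drawn, none does: the nitrogen-nitrogen bond stands on both sides, and the propanoyl group, the methyl group and the bromine all stay on their atoms.

And what is new in `CCC(=O)[N:5]1[C:2](Br)=[CH:1][CH2:7][N:6]1C`? A five-membered ring of two nitrogens and three carbons, closed by the two new bonds, with C2 bearing the bromine in its double bond to C1, and with the formal charges on N5 and N6 gone.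

B3LYP-D3(BJ)/def2-SVP, gas phase, for energies, geometries and harmonic frequencies alike; in this class two molecules meet at the saddle point, and both barriers count from the separated molecules.

Vibrations keep half a quantum each even at absolute zero: the zero-point energy; its change on the way to the saddle point goes into the barrier.

A correction of +0.9 kcal/mol leads from 6.5 kcal/mol in electronic energy to 7.4 kcal/mol with zero-point energy.

Four in five of 54 counted reactions of the class show a correction from +0.7 kcal/mol to +1.2 kcal/mol, median +1.0 kcal/mol.

A margin of 0.3 kcal/mol around the electronic barrier plus 1.0 kcal/mol took in at least four in five of these reactions: keep it for a further reaction.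

6.5 kcal/mol plus 1.0 kcal/mol makes 7.5 kcal/mol; computed: 7.4 kcal/mol; the gap, 0.1 kcal/mol, lies inside the margin.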